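A: On seeing `c1c(c2c(c(/C=N/CC/N=C/c3c(c4c(=O)cc(C)o[c:7]4[cH:4][c:3]3[O:8][CH2:9][CH:10]=[CH2:2])OC)c(O)cc2oc1C)OC)=O>>[CH2:2]([C@H:4]1[c:7]2c(c(cc(C)o2)=O)C(OC)=C([C:3]1=[O:8])/C=N/CC/N=C/c1c(OC)c2c(=O)cc(C)oc2cc1O)[CH:10]=[CH2:9]`, the forecaster thought that the allyl group on O8 should move to the ortho carbon C4. The drawing shows the Claisen rearrangement of an allyl aryl ether.

B: What changes between the two drawings?

A: C9-O8 breaks and C2-C4 forms. C2-C10 becomes a single bond, and C10-C9 turns into a double bond. O8-C3 becomes a double bond, while C3-C4 and C4-C7 drop to single bonds. In the product C4 bears a hydrogen and the allyl group, and C3 bears O8 as a carbonyl oxygen.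

B: What did the forecaster make of the barrier?

A: The forecaster reasoned that the ring oxygen on C7 should make C4 a slightly better terminus. It argued that the imine and the pyranone carbonyl should weaken the ether bond a little and stabilise the dienone oxygen. Those effects should lower the barrier modestly against the parent allyl phenyl ether. The forecaster judged that giving up the benzene ring should be the main cost.

B: And the geometry it pictured?

A: The forecaster pictured a slightly dissociative transition state. It expected a stretched carbon-oxygen bond. It expected the forming carbon-carbon bond to be the longer of the two, since the ring carbon should resist bonding.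

B: What stands behind the calculated numbers?

A: Both energies and geometries stem from the neural network potential OrbMol v2. Gas-phase electronic energy is meant, counted from the minimum at the start of the path.

B: How high is the saddle point?

A: The reactant faces a barrier of 33.7 kcal/mol. The blind forecast of 34.0 kcal/mol for the barrier turned out 0.3 kcal/mol too high. The path started from one initial conformer.

B: And the product side?

A: The step comes with a reaction energy that comes to 0.9 kcal/mol between the path's two minima.

B: How far have the bonds changed at the transition state?

A: The bond orders are Wiberg values, by GFN2-xTB. The two drawn changes appear as C2-C4 with a bond order of 0.32 in the transition state and C9-O8 with a bond order of 0.32. On the ring side stand C3-C4 with a bond order of 1.21, C4-C7 with a bond order of 1.23 and O8-C3 with a bond order of 1.45. The allyl side has C10-C9 with a bond order of 1.46 and C2-C10 with a bond order of 1.49.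

B: What about the lengths, beginning with the ether bond?

A: The reactant has C9-O8 measuring 1.44 Å at the reactant end of the path, and the saddle point shows C9-O8 of length 2.07 Å at the saddle. The forecast of 2.12 Å for C9-O8 ended up 0.05 Å too long.

B: And the new carbon-carbon bond?

A: The product has C2-C4 measuring 1.56 Å at the product end, and the saddle point shows C2-C4 measuring 2.20 Å at the transition state. The forecast of 2.30 Å for C2-C4 proved 0.10 Å too long. The potential was built to copy ωB97M-V in def2-TZVPD. The energy of the saddle point was lowered by three tenths of a kcal/mol, to match DFT on similar steps.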